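What can be read off the drawings before any energy is asked for? The dipole is `[CH2:5]=[N+:3]=[N-:6]`, with a methylene end C5, a central N3 and a terminal N6. Its partner is `CC(=O)[C:2]1=[CH:9]C(=O)C=CC1=O`, a six-membered ring with two ring carbonyl groups. C2 bears an acetyl group and is bonded to one ring carbonyl carbon. C9 bears a hydrogen and is bonded to the other ring carbonyl carbon. C5-C9 forms and N6-C2 forms, while C9-C2 and C5-N3 each drop to a single bond. The result is `CC(=O)[C@]12N=NC[C@H]1C(=O)C=CC2=O`, and the reacting atoms make a ring of five atoms at the transition state, with a carbonyl group turned s-cis to the reacting double bond beside it.

How high should the climb be? The forecaster reasoned that three conjugated carbonyl groups pull electron density out of the double bond. It reasoned that the carbon end of the dipole is the nucleophilic one, so that the barrier should be low. For the reaction energy the forecaster argued that trading pi bonds for two sigma bonds should release much energy, and it expected the lost conjugation of the quinone to take a part of that back.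

A barrier needs a convention before it is a number: barriers are counted from the separated molecules; unless something else is named they are given in electronic energy, in the gas phase, at ωB97M-V/def2-TZVP//B3LYP-D3(BJ)/def2-SVP. On that footing the saddle point has a barrier in electronic energy above the separated molecules at ωB97M-V/def2-TZVP//B3LYP-D3(BJ)/def2-SVP in the gas phase that comes to 0.1 kcal/mol. The blind forecast of 8.5 kcal/mol for the barrier in electronic energy above the separated molecules at ωB97M-V/def2-TZVP//B3LYP-D3(BJ)/def2-SVP in the gas phase was 8.4 kcal/mol too high. As for the energy of the product side, the blind forecast of -36.0 kcal/mol for the reaction energy in electronic energy between the separate, relaxed molecules of the two sides at ωB97M-V/def2-TZVP//B3LYP-D3(BJ)/def2-SVP in the gas phase was 1.2 kcal/mol too low, which counts as a hit.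

From where else can one count? The two partners form a complex, and from it the same saddle point shows a barrier in electronic energy above the complex of the two partners at ωB97M-V/def2-TZVP//B3LYP-D3(BJ)/def2-SVP in the gas phase that comes to 6.5 kcal/mol. How far apart do the two zeros lie at the geometry's own level? There, counted from the complex of the two partners the barrier in electronic energy at B3LYP-D3(BJ)/def2-SVP in the gas phase is 8.8 kcal/mol higher than counted from the separated molecules. One caution: in a basis of this size each partner borrows the other's basis functions once the two are close, which lowers the complex and the transition state by a few kcal/mol against the separated molecules (basis-set superposition).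

What do other levels make of the same geometries? Side by side, on the geometries optimised at B3LYP-D3(BJ)/def2-SVP, the saddle point's and those of the minima on both sides, the barrier in electronic energy above the separated molecules in the gas phase comes to -2.9 kcal/mol at B3LYP-D3(BJ)/def2-SVP, -2.1 kcal/mol at M06-2X/6-311+G(d,p), -4.6 kcal/mol at PBE0-D3(BJ)/def2-SVP and 0.1 kcal/mol at ωB97M-V/def2-TZVP. Against the geometry's own level, going from B3LYP-D3(BJ)/def2-SVP to M06-2X/6-311+G(d,p)//B3LYP-D3(BJ)/def2-SVP, in electronic energy in the gas phase, moves the barrier, counted from the separated molecules, by 0.8 kcal/mol, which counts as about the same. The remaining functional is taken the same way: going from B3LYP-D3(BJ)/def2-SVP to PBE0-D3(BJ)/def2-SVP//B3LYP-D3(BJ)/def2-SVP, in electronic energy in the gas phase, lowers the barrier, counted from the separated molecules, by 1.7 kcal/mol.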